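The forecaster pictured a four-membered lactone ring coming apart in one uneven motion. The drawing is `O=[C:5]1[CH2:7][C@H:1](c2c(F)c(F)c(F)c(F)c2F)[O:2]1`. C5 carries the carbonyl oxygen, C7 is the ring methylene, and C1 bears one hydrogen and the aryl ring with its five fluorine atoms. C1 is also joined to the ring oxygen O2. The products are `O=[C:5]=[O:2]` and `[CH2:7]=[CH:1]c1c(F)c(F)c(F)c(F)c1F`. Two bonds break, C7-C5 and C1-O2. C7-C1 rises to a double bond, and O2-C5 rises to a double bond. Once the ring is gone, C1 and C7 are the two carbons of the vinyl group, while O2 and C5 belong to carbon dioxide.

The forecaster reasoned that C1-O2 would be the weaker and more polar of the two breaking bonds. It expected that bond to stretch furthest, with the benzylic carbon C1 taking on some positive character and O2 taking up negative charge. C7-C5 should trail it, since the forecaster reasoned that C5 would have to go linear and the electrons would have to regroup into the double bond between C1 and C7. The forecaster guessed a strongly stretched C1-O2 and a moderately lengthened C7-C5.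

The aryl group was thought to matter for the barrier. A plain phenyl ring should help carry the positive charge at C1 and ease the climb. The forecaster argued that the five fluorine atoms would pull electron density away and blunt that help. It reasoned that the conjugation building into the new alkene would still offset part of this. The forecaster judged that the barrier would lie a little under that of a parent four-membered lactone. The forecaster reasoned that the energy released and the height of the climb would pull against each other; it concluded that the transition state would be central.

Now the calculation. A synthetic chemist wants two plain things from it: how high is the climb, and what does the top of the climb look like?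

What follows is enthalpy at B3LYP-D3(BJ)/def2-TZVP on geometries from B3LYP-D3(BJ)/def2-SVP in the gas phase wherever nothing else is named, with each barrier counted from the minimum at the reactant end of the path. I like to read the two ends of a step before the climb between them. For the whole step from lactone to carbon dioxide and alkene, the calculation gives a reaction energy of -22.3 kcal/mol in enthalpy between the minima at the two ends of the path at B3LYP-D3(BJ)/def2-TZVP//B3LYP-D3(BJ)/def2-SVP in the gas phase. How high is the climb?

On the geometries optimised at B3LYP-D3(BJ)/def2-SVP, the saddle point's and those of the minima on both sides, the barrier in enthalpy above the minimum at the reactant end of the path in the gas phase comes to 31.9 kcal/mol at B3LYP-D3(BJ)/def2-SVP, 32.3 kcal/mol at B3LYP/6-31G(d), 37.3 kcal/mol at PBE0-D3(BJ)/def2-SVP, 40.9 kcal/mol at ωB97X-D/def2-SVP and 28.7 kcal/mol at B3LYP-D3(BJ)/def2-TZVP. The blind forecast of 39.0 kcal/mol for the barrier in enthalpy above the minimum at the reactant end of the path at B3LYP-D3(BJ)/def2-TZVP//B3LYP-D3(BJ)/def2-SVP in the gas phase lies 10.3 kcal/mol over the calculated value.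

Now the geometry, one breaking bond at a time. For the carbon-carbon bond of the ring, the optimised structures have C7-C5 at 1.53 Å at the reactant end of the path and C7-C5 at 1.73 Å at the transition state. The forecast of 1.85 Å for C7-C5 is 0.12 Å longer than the calculated value and counts as a hit.

The carbon-oxygen bond of the ring is the other one to check. The same two structures have C1-O2 at 1.47 Å at the reactant end of the path and C1-O2 at 2.21 Å at the transition state. The forecast of 2.05 Å for C1-O2 is 0.16 Å shorter than the calculated value.

Lengths tell me where the atoms sit, and the electrons are the next thing to read. The bond orders are of Wiberg's kind, in the IAO basis and the charges are IAO charges, at B3LYP-D3(BJ)/def2-SVP. For the oxygen that ends up in carbon dioxide, the calculation has O2 with a charge of -0.36 e at the reactant end of the path and O2 with a charge of -0.53 e at the transition state. Its partner carbon has C5 with a charge of 0.53 e at the reactant end of the path and C5 with a charge of 0.57 e at the transition state. On the side that becomes the alkene, the aryl-bearing carbon has C1 with a charge of 0.09 e at the reactant end of the path and C1 with a charge of 0.07 e at the transition state. The methylene carbon has C7 with a charge of -0.33 e at the reactant end of the path and C7 with a charge of -0.37 e at the transition state.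

How far has each bond come at the top of the climb? The breaking pair carries a bond order of 0.62 for C7-C5 and a bond order of 0.18 for C1-O2. The two bonds heading for double-bond character carry a bond order of 1.22 for C7-C1 and a bond order of 1.48 for O2-C5. C7-C5 has made 35% of its change in bond order, and C1-O2 has made 80% of its change in bond order. Along the path the bonds change in one stage, and along the path C1-O2 changes before C7-C5. The two breaking bonds have made 57% of their change in bond order on average at the transition state, and the calculation assigns the step a synchronicity of 0.60 at the transition state. On the place of the saddle point along the path, the blind forecast that the transition state would be central holds: this is a central transition state. For steps of this kind the more reliable ωB97M-V/def2-TZVP puts the barrier about 10 kcal/mol higher than B3LYP-D3(BJ)/def2-TZVP does. On the same geometries ωB97M-V/def2-TZVP puts this step's reaction energy about 7 kcal/mol higher than B3LYP-D3(BJ)/def2-TZVP does, which would make it about -15 kcal/mol in enthalpy.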